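How high is the barrier of this step, and from where is that height counted?

Start with what the drawing shows: `FC(F)(F)/[CH:4]=[CH:6]/[CH:2]=[CH:3]/CCC[CH:1]=[CH2:8]>>FC(F)(F)[C@@H:4]1[CH2:8][C@@H:1]2CCC[C@@H:3]2[CH:2]=[CH:6]1`. C4 carries the trifluoromethyl group. C3 carries a chain of three methylene carbons that runs to C1, and C8 is a bare methylene end. C3-C1 and C4-C8 form. C1-C8 drops to a single bond, C3-C2 and C6-C4 drop to single bonds, and C2-C6 rises to a double bond. The chain, C3 and C1 close a five-membered ring, and C1, C8, C4, C6, C2 and C3 close a six-membered ring.

As drawn, from left to right, this step is an intramolecular Diels-Alder reaction.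

The forecaster reasoned that the trifluoromethyl group would lower the frontier orbitals of the diene. The electronic match with the plain terminal alkene should be poor, and that should push the barrier up. The forecaster thought that the tether would hold the alkene near the diene and remove most of the entropic cost. The forecaster reasoned that trading three pi bonds for two sigma bonds and one pi bond would make the step run downhill. The forecaster argued that the new bicyclic core would give some of that energy back.

The saddle point in question has a cis ring fusion. What follows is electronic energy at ωB97M-V/def2-TZVP on geometries from B3LYP-D3(BJ)/def2-SVP in the gas phase, with each barrier counted from the reactant at its lowest located minimum, wherever nothing else is named. For this step the calculation arrives at a 26.7 kcal/mol barrier at ωB97M-V/def2-TZVP//B3LYP-D3(BJ)/def2-SVP in the gas phase, in electronic energy, above the reactant at its lowest located minimum. On the height of the climb, the blind forecast of 27.0 kcal/mol for the barrier in electronic energy above the reactant at its lowest located minimum at ωB97M-V/def2-TZVP//B3LYP-D3(BJ)/def2-SVP in the gas phase proved 0.3 kcal/mol too high, which counts as a hit.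

The minimum at the reactant end of the path is a starting point of its own. Counting from there, the same saddle point stands at a 23.4 kcal/mol barrier at ωB97M-V/def2-TZVP//B3LYP-D3(BJ)/def2-SVP in the gas phase, in electronic energy, above the minimum at the reactant end of the path.

Now keep the structures and change the method. Level after level on the same structures (the saddle point and the minima on both sides, from B3LYP-D3(BJ)/def2-SVP), the barrier in electronic energy above the reactant at its lowest located minimum in the gas phase reads 21.1 kcal/mol at B3LYP-D3(BJ)/def2-SVP, 24.8 kcal/mol at B3LYP-D3(BJ)/def2-TZVP, 22.8 kcal/mol at M06-2X/6-31G(d), 27.0 kcal/mol at ωB97X-D/6-311+G(d,p) and 26.7 kcal/mol at ωB97M-V/def2-TZVP. Take the level that supplied the geometries as the reference. Going from B3LYP-D3(BJ)/def2-SVP to B3LYP-D3(BJ)/def2-TZVP//B3LYP-D3(BJ)/def2-SVP, in electronic energy in the gas phase, raises the barrier, counted from the reactant at its lowest located minimum, by 3.7 kcal/mol. In the next comparison, going from B3LYP-D3(BJ)/def2-SVP to M06-2X/6-31G(d)//B3LYP-D3(BJ)/def2-SVP, in electronic energy in the gas phase, raises the barrier, counted from the reactant at its lowest located minimum, by 1.7 kcal/mol. In the third, going from B3LYP-D3(BJ)/def2-SVP to ωB97X-D/6-311+G(d,p)//B3LYP-D3(BJ)/def2-SVP, in electronic energy in the gas phase, raises the barrier, counted from the reactant at its lowest located minimum, by 5.9 kcal/mol.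

Where does the step lead? The path ends on a -42.8 kcal/mol reaction energy at ωB97M-V/def2-TZVP//B3LYP-D3(BJ)/def2-SVP in the gas phase, in electronic energy, between the minima at the two ends of the path. The geometry's own level has a -39.3 kcal/mol reaction energy at B3LYP-D3(BJ)/def2-SVP in the gas phase, in electronic energy, between the minima at the two ends of the path. The step comes to a -39.5 kcal/mol reaction energy at ωB97M-V/def2-TZVP//B3LYP-D3(BJ)/def2-SVP in the gas phase, in electronic energy, between the reactant and the product, each at its lowest located minimum. The blind forecast of -38.0 kcal/mol for the reaction energy in electronic energy between the reactant and the product, each at its lowest located minimum at ωB97M-V/def2-TZVP//B3LYP-D3(BJ)/def2-SVP in the gas phase proved 1.5 kcal/mol too high, which counts as a hit.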